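In `COC(=O)[C:3](/[CH:8]=[N:1]/c1cc(F)cc(F)c1)=[N+:6]=[N-:2]>>COC(=O)[c:3]1[cH:8][n:1](-c2cc(F)cc(F)c2)[n:2][n:6]1` the bond to be made is N1-N2, and the drawing marks none as broken. N1 and N2 are the two ends of an open chain of five atoms: N1, C8, C3, N6, N2. As drawn, from left to right, this step is a ring closure of an alpha-diazoimine to a 1,2,3-triazole.

What stands at these atoms in the reactant? Besides C8, C3 carries the methyl ester group, through its carbonyl carbon, and the diazo unit, in which N6 lies between C3 and the terminal N2. N6 bears a formal positive charge and N2 a formal negative charge. C8 bears one hydrogen and is joined to C3 by a single bond and to N1 by a double bond. N1 carries a phenyl ring with two fluorines, each meta to the ring carbon attached to N1.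

What does the new bond make? The product is a five-membered ring of C3, C8, N1, N2 and N6, with three nitrogens among its atoms. N1 has three neighbours in the product: C8, N2 and the difluorophenyl group. The product carries no formal charges.

What becomes of the bonds along the chain? With the ring written in localised bonds, N1-C8 and C3-N6 each drop to a single bond and C8-C3 rises to a double bond.

Barriers are heights above the reactant at its lowest located minimum; the geometries are those optimised in the gas phase, and a solvent model enters by single-point energies on them; the level is B3LYP-D3(BJ)/def2-SVP throughout, and the kind of energy is electronic. This step has a barrier of 8.0 kcal/mol in a conductor-like polarizable continuum model of acetonitrile and one of 7.3 kcal/mol in the SMD (solvation model based on density) continuum model of acetonitrile: the change of model shifts the barrier by -0.7 kcal/mol. Looking at all 92 counted steps of this class, the barrier shifts by a median of -0.6 kcal/mol, in eight of ten steps by -0.7 kcal/mol to -0.4 kcal/mol; this step belongs to those counted and lies at the lower edge of that span. For a further step that belongs to this class, the estimate of the barrier in the SMD model of acetonitrile is the value in the conductor-like model of acetonitrile less 0.6 kcal/mol, in most cases within 0.2 kcal/mol, the farthest that the span runs from its median; such a margin leaves each model's own error aside. This step's barrier by the rule is 8.0 kcal/mol less 0.6 kcal/mol, which is 7.4 kcal/mol; in the SMD model of acetonitrile the calculation finds 7.3 kcal/mol, and that leaves 0.1 kcal/mol, inside the margin; with nothing taken off the gap would be 0.7 kcal/mol.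

How often such an estimate holds was counted on some computed cases of the class; for further cases it may hold less often.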